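What does the step below cost?

The reaction as drawn is `[C@H]12CCC(=C)[C@@H](/C=C/C3C(OCC=3)=O)[C@]1(C)CCC([C@@]2(C)[CH:9]=[O:8])=O.c1cc(N2N=C3CCCN3[C:2]2)ccc1.CO>>C1(CC[C@@H]2[C@@](C)(C(CC[C@@]2(C)[C@@H]1/C=C/C1C(=O)OCC=1)=O)[C@H:9]([c:2]1n2CCCc2n[n+]1-c1ccccc1)[O-:8])=C.CO`.

The change drawn is an addition of an N-heterocyclic carbene to an aldehyde, with methanol beside the oxygen.

Which bonds change in the drawing? One bond forms, C9-C2, between the aldehyde carbon C9 of the substrate and the carbene carbon C2 of the phenyltriazolylidene. C9-O8 drops to a single bond, and O8 bears a negative charge in the product. In the product, the five-membered ring that holds C2 bears a positive charge on the nitrogen with the phenyl group.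

What stands next to the reacting atoms? C9 bears one hydrogen and is joined to a ring carbon that also bears a methyl group and stands beside a ketone carbonyl. That ketone is drawn unchanged. C2 lies between two nitrogens of its ring, one of which bears the phenyl group. The methanol appears unchanged on both sides of the arrow.

How close do C9 and C2 stand at the saddle point? The computed structure has C9-C2 measuring 2.11 Å in the transition structure. Beside it stands a C9-C2 distance of 1.54 Å at the product end.

And the bonds themselves? Bond orders are Wiberg's, taken from GFN2-xTB. Here the computation yields C9-C2 with a bond order of 0.37 at the saddle, and C9-O8 with a bond order of 1.59.

How high, then, is the barrier, and what lies on the product side? The measure is gas-phase free energy (1 atm, 298 K, Grimme's treatment of low modes), from the reactant-side minimum; in that minimum the molecules form one complex. The source of both geometries and energies is OrbMol v2 (a neural network potential). The potential was fitted to ωB97M-V with def2-TZVPD. A small network taught on like steps at the potential's target DFT level adjusted the electronic energies and left the geometries unchanged. The step costs a 6.2 kcal/mol barrier. As for the product side, the step comes with a -3.3 kcal/mol reaction energy between the path's two minima, with the products still together as one complex. The start is one located arrangement of the partners, in one conformer, which need not be the lowest. Not drawn is a hydrogen bond at all three points, from a hydroxyl hydrogen of the methanol to O8. The thermal terms were taken from the potential without the correction.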